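Which bonds does this step make and break, and where does it stand in its class? In `CC(=O)/[CH:2]=[CH:3]/[CH2:5][S@@:1](C)=[O:6]>>CC(=O)[C@@H:2]([CH:3]=[CH2:5])[O:6][S:1]C`, an acetyl group sits on C2 at one end of the C2-C3 double bond, while C3 at the other end is joined to the methylene carbon C5, which carries S1, and S1 bears a methyl group and O6. The step drawn here, read from left to right, is a [2,3]-sigmatropic rearrangement of an allylic sulfoxide or selenoxide (the Mislow-Evans type). The reactant `CC(=O)/[CH:2]=[CH:3]/[CH2:5][S@@:1](C)=[O:6]` is a methyl ketone and a sulfoxide in one open chain. The product `[CH2:5]=[CH:3][C@@H:2]([O:6][S:1]C)C(C)=O` is a sulfenate ester and still a methyl ketone: O6 links S1 to C2, and C2 carries the acetyl group, a hydrogen and a vinyl group made of C3 and C5. On the product side the C2-O6 bond is new and the C5-S1 bond is gone. C2-C3 drops to a single bond, C3-C5 rises to a double bond, and S1-O6 drops to a single bond. S1 is a stereocentre as drawn in the reactant, and C2 is one as drawn in the product. Electronic energies in the gas phase are used throughout; by reaction energy is meant the difference between the reactant and the product, each at its lowest located minimum; both levels are run on one set of geometries, from B3LYP-D3(BJ)/def2-SVP. This step's reaction energy is -5.5 kcal/mol at B3LYP-D3(BJ)/def2-SVP and 3.4 kcal/mol at ωB97M-V/def2-TZVP: a shift of +8.9 kcal/mol; the two levels give the reaction energy opposite signs. For this class (139 counted steps), the shift has its median at +8.8 kcal/mol; +2.1 kcal/mol to +10.7 kcal/mol holds eight of ten; this step is among those counted and lies inside that span. For a further step in this class, the class's rule gives its reaction energy at ωB97M-V/def2-TZVP as the one at B3LYP-D3(BJ)/def2-SVP plus 8.8 kcal/mol, usually to within 6.7 kcal/mol, as far as that span reaches from the median; it is the shift's spread that the margin measures: how near either level comes to the true value is another matter. For this step the rule yields -5.5 kcal/mol plus 8.8 kcal/mol, that is 3.3 kcal/mol; the calculation at ωB97M-V/def2-TZVP has 3.4 kcal/mol, 0.1 kcal/mol away, inside the margin.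

How often such an estimate holds was counted on some computed cases of the class; for further cases it may hold less often.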